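Question: for the elimination `C[S@:3]([CH2:1][CH3:4])=[O:2]>>[CH2:4]=[CH2:1].C[S:3][OH:2]`, how high is the barrier, and which different numbers can carry that name?

Start from the reactant `[CH3:4][CH2:1][S@@:3](C)=[O:2]` as drawn. S3 bears a methyl group, the oxygen O2 and an ethyl group. C1 is the methylene carbon bonded to S3, and C4 is the terminal methyl carbon that carries H4. Neither C1 nor C4 has any substituent other than hydrogen. In the step H4-C4 breaks, H4-O2 forms, C1-S3 breaks, and C4-C1 rises to a double bond. The products are `C=C` and `CSO`.

The forecaster reasoned that a plain methyl carbon at C4 would offer nothing to stabilise a developing charge. It reasoned that no group on C1 or C4 could conjugate with the new double bond. The barrier was therefore expected to sit at the baseline of a simple alkyl case, the sort that should go on moderate heating. For the reaction energy the forecaster argued that two sigma bonds would be traded for a pi bond and a bond from oxygen to hydrogen, while the link between sulfur and oxygen would go from double to single. The forecaster thought that the acid product would be weakly bound, so the step should be mildly endothermic.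

The convention comes next: barriers are counted from the reactant at its lowest located minimum; unless something else is named they are given in electronic energy, in the gas phase, at ωB97M-V/def2-TZVP//B3LYP-D3(BJ)/def2-SVP. For this saddle point the calculation gives a barrier in electronic energy above the reactant at its lowest located minimum at ωB97M-V/def2-TZVP//B3LYP-D3(BJ)/def2-SVP in the gas phase that comes to 36.4 kcal/mol. On the height of the climb, the blind forecast of 32.0 kcal/mol for the barrier in electronic energy above the reactant at its lowest located minimum at ωB97M-V/def2-TZVP//B3LYP-D3(BJ)/def2-SVP in the gas phase lies 4.4 kcal/mol under the calculated value. The blind forecast of 6.0 kcal/mol for the reaction energy in electronic energy between the separate, relaxed molecules of the two sides at ωB97M-V/def2-TZVP//B3LYP-D3(BJ)/def2-SVP in the gas phase lies 14.8 kcal/mol under the calculated value.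

Now the kind of energy. Zero-point energy is the vibrational energy that a molecule keeps even in its lowest vibrational state. Adding it leads to a barrier in electronic energy with zero-point energy above the reactant at its lowest located minimum at ωB97M-V/def2-TZVP//B3LYP-D3(BJ)/def2-SVP in the gas phase that comes to 32.5 kcal/mol. The thermal terms then yield a barrier in enthalpy above the reactant at its lowest located minimum at ωB97M-V/def2-TZVP//B3LYP-D3(BJ)/def2-SVP in the gas phase that comes to 32.3 kcal/mol. With the entropy term included one obtains a barrier in free energy (harmonic, 1 atm) above the reactant at its lowest located minimum at ωB97M-V/def2-TZVP//B3LYP-D3(BJ)/def2-SVP in the gas phase that comes to 32.8 kcal/mol. Treating the low modes differently leaves a barrier in free energy (low modes after Grimme, 1 atm) above the reactant at its lowest located minimum at ωB97M-V/def2-TZVP//B3LYP-D3(BJ)/def2-SVP in the gas phase that comes to 32.7 kcal/mol. The other standard state has a barrier in free energy (harmonic, 1 M) above the reactant at its lowest located minimum at ωB97M-V/def2-TZVP//B3LYP-D3(BJ)/def2-SVP in the gas phase that comes to 32.8 kcal/mol.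

Finally the level of theory, with the structures kept fixed: on the geometries optimised at B3LYP-D3(BJ)/def2-SVP, the saddle point's and those of the minima on both sides, the barrier in electronic energy above the reactant at its lowest located minimum in the gas phase comes to 24.4 kcal/mol at B3LYP-D3(BJ)/def2-SVP, 27.2 kcal/mol at M06-2X/def2-SVP, 33.6 kcal/mol at PBE0-D3(BJ)/def2-TZVP, 29.2 kcal/mol at ωB97X-D/def2-SVP and 36.4 kcal/mol at ωB97M-V/def2-TZVP. Against the level of the geometries, going from B3LYP-D3(BJ)/def2-SVP to M06-2X/def2-SVP//B3LYP-D3(BJ)/def2-SVP, in electronic energy in the gas phase, raises the barrier, counted from the reactant at its lowest located minimum, by 2.8 kcal/mol. Likewise, going from B3LYP-D3(BJ)/def2-SVP to ωB97X-D/def2-SVP//B3LYP-D3(BJ)/def2-SVP, in electronic energy in the gas phase, raises the barrier, counted from the reactant at its lowest located minimum, by 4.9 kcal/mol. For the remaining functional, going from B3LYP-D3(BJ)/def2-SVP to PBE0-D3(BJ)/def2-TZVP//B3LYP-D3(BJ)/def2-SVP, in electronic energy in the gas phase, raises the barrier, counted from the reactant at its lowest located minimum, by 9.2 kcal/mol.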